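The step as drawn is `Br[C:3]1=[CH:10][C:8](=[O:7])[C:2](=[O:5])[O:1]1>>Br[C:3]([CH:10]=[C:8]=[O:7])=[O:1].[C-:2]#[O+:5]`. The step drawn here, read from left to right, is a loss of carbon monoxide from a furan-2,3-dione to an alpha-oxoketene.

No bond is made between new partners, and two bonds break: O1-C2 and C2-C8. Both belong to C2, the ring carbon that carries O5 as its carbonyl oxygen. C2 leaves with O5 as carbon monoxide, drawn with a triple bond between them and a formal charge on each atom. The reactant is a five-membered ring of O1, C2, C8, C10 and C3. C3 carries the bromine, C10 carries one hydrogen, and C8 carries O7 as a carbonyl oxygen. In the open chain of the product, O1-C3 rises to a double bond, C10-C3 drops to a single bond and C8-C10 rises to a double bond. C3 is now a carbonyl carbon bearing bromine, and C8 is the ketene end, with O7 on it.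

The zero of every barrier is the reactant at its lowest located minimum; barriers are told in electronic energy, at B3LYP-D3(BJ)/def2-SVP; the geometries are those optimised in the gas phase, and a solvent model enters by single-point energies on them. For this step a barrier of 17.2 kcal/mol in the gas phase stands beside one of 18.3 kcal/mol in a conductor-like polarizable continuum model of toluene, a shift of +1.1 kcal/mol with the change of medium. In the class as counted, 368 steps, a median shift of +1.7 kcal/mol is found, and a span of +0.9 kcal/mol to +2.0 kcal/mol for eight of ten; this step, itself counted, lies within that span. If a further step of this class is in question, to get the barrier in the conductor-like model of toluene, add 1.7 kcal/mol to the one in the gas phase, plus or minus 0.8 kcal/mol, the farthest that the span runs from its median; the margin is on the shift alone, not on how true the continuum model is. On the present step 17.2 kcal/mol plus 1.7 kcal/mol comes out at 18.9 kcal/mol; in the conductor-like model of toluene the calculation finds 18.3 kcal/mol; the gap, 0.6 kcal/mol, lies inside the margin; had nothing been added, 1.1 kcal/mol would lie between the two.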